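`[CH:8]#[N+:5][NH-:7].CC/[CH:1]=[CH:9]\C>>CC[C@H:1]1[NH:7][N:5]=[CH:8][C@H:9]1C`

`[CH:8]#[N+:5][NH-:7].C/[CH:9]=[CH:1]\CO>>C[C@H:9]1[CH:8]=[N:5][NH:7][C@H:1]1CO`

Taken from left to right as drawn, the one reaction is a 1,3-dipolar cycloaddition of a nitrile imine to an alkene and so is the other.

The ethyl member and the hydroxymethyl member share one left-hand partner, the nitrile imine, with C8 triply bonded to N5, N5 bonded to N7, a positive formal charge on N5 and a negative one on N7. Beside it stands an alkene with its double bond between C1 and C9, and C9 carries a methyl group. The right-hand side of each reaction is one molecule, a five-membered ring of C1, N7, N5, C8 and C9. The new bonds are C8-C9 and N7-C1, and both formal charges are gone. C9-C1 drops to a single bond, and C8-N5 is a double bond on this side. The one changed group sits on C1: an ethyl group in the ethyl member, a hydroxymethyl group in the hydroxymethyl member. On both sides it stands directly on C1, an atom whose bonds change, and in the ring C1 is the carbon of the new N7-C1 bond.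

Which member has the lower, that is the more negative, reaction energy is said only for differences above 1.0 kcal/mol; structures are not part of the comparison: reactants and products are those optimised at B3LYP-D3(BJ)/def2-SVP for both levels; either member's reaction energy is a difference between the separate, relaxed molecules of the two sides: right-hand side less left-hand side; neither the kind of energy nor the medium changes: each number is an electronic reaction energy in the gas phase.

At B3LYP-D3(BJ)/def2-SVP the ethyl member shows a reaction energy of -62.6 kcal/mol, the hydroxymethyl member one of -65.9 kcal/mol; the hydroxymethyl member's reaction energy is the lower of the two, by 3.3 kcal/mol.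

The ethyl member has a reaction energy of -56.7 kcal/mol at B3LYP-D3(BJ)/def2-TZVP, the hydroxymethyl member one of -59.4 kcal/mol; the two differ by 2.7 kcal/mol, with the hydroxymethyl member the lower.

Run the hydroxymethyl member's reaction forwards and the ethyl member's backwards, on paper: the energy of that exchange is the hydroxymethyl member's reaction energy less the ethyl member's.

From B3LYP-D3(BJ)/def2-SVP to B3LYP-D3(BJ)/def2-TZVP, +5.9 kcal/mol is the shift of the ethyl member's reaction energy and +6.5 kcal/mol that of the hydroxymethyl member's; with its sign, the difference is -3.3 kcal/mol before and -2.7 kcal/mol after the change, 0.6 kcal/mol apart.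

For this class the count runs over 149 pairs, which draw on 178 reactions: this change of level shifts a reaction energy by 6.9 kcal/mol and the difference within a pair by 0.4 kcal/mol, median sizes; in eight pairs out of ten the difference changes by at most 1.1 kcal/mol; 101 pairs can be ranked at B3LYP-D3(BJ)/def2-SVP, and at B3LYP-D3(BJ)/def2-TZVP the ranking is unchanged in 89, reversed in 1 and lost, as too close, in 11; this pair was itself counted.

Given a further pair from this class, take the difference as it stands at B3LYP-D3(BJ)/def2-SVP and use that value at B3LYP-D3(BJ)/def2-TZVP: eight pairs out of ten stay within 1.1 kcal/mol; the ranking is kept in 89 of 101 ranked pairs; for a single reaction energy the median shift is 6.9 kcal/mol, two times the difference's 0.4 kcal/mol or more; agreement between the two settings is counted; the accuracy of either level is a separate matter.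

This pair's own difference changes by 0.6 kcal/mol between the two settings, within the rule's 1.1 kcal/mol; the ranking is the same both times: the hydroxymethyl member lies lower at B3LYP-D3(BJ)/def2-SVP and at B3LYP-D3(BJ)/def2-TZVP.

How often such an estimate holds was counted on some computed cases of the class; for further cases it may hold less often.

B3LYP-D3(BJ)/def2-TZVP puts the reaction energies too high: on the same geometries ωB97M-V/def2-TZVP gives -68.4 kcal/mol for the ethyl member and -71.0 kcal/mol for the hydroxymethyl member.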